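Start with what you can read off the drawing: `FC(F)(F)c1ccc([CH2:4]/[CH:9]=[CH:5]\[CH:6]=[CH2:2])cc1>>FC(F)(F)c1ccc(/[CH:4]=[CH:9]\[CH:5]=[CH:6]/[CH3:2])cc1`. C4 carries H4, a second hydrogen and an aryl ring with a trifluoromethyl group in the para position. Its other neighbour is C9, and the chain runs on through C5 and C6 to C2, a methylene end. What has to change? The H4-C4 bond breaks and the H4-C2 bond forms. C4-C9 rises to a double bond, C5-C6 rises to a double bond, C9-C5 drops to a single bond and C6-C2 drops to a single bond. The step drawn here, read from left to right, is a [1,5]-sigmatropic hydrogen shift.

What would you expect before any number? The forecaster reasoned that the breaking bond was benzylic. It argued that the aryl ring should stabilise partial radical or delocalised character at C4 in the transition state. The forecaster expected a barrier under that of a bare pentadiene. The product should place the new C4-C9 double bond in conjugation with the ring, and that gain should make the step release energy. The forecaster thought that the two cis double bonds would eat part of that gain.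

How high is the climb, then? Here the level is ωB97M-V/def2-TZVP//B3LYP-D3(BJ)/def2-SVP in the gas phase, energies are told in electronic energy and a barrier is measured from the reactant at its lowest located minimum, save where something else is named. The calculation gives a 37.7 kcal/mol barrier above the reactant at its lowest located minimum, in electronic energy at ωB97M-V/def2-TZVP//B3LYP-D3(BJ)/def2-SVP in the gas phase. The blind forecast of 33.0 kcal/mol for the barrier in electronic energy above the reactant at its lowest located minimum at ωB97M-V/def2-TZVP//B3LYP-D3(BJ)/def2-SVP in the gas phase lies 4.7 kcal/mol under the calculated value.

Is that the one number for this saddle point? Change the starting point of the count and you get a 35.6 kcal/mol barrier above the minimum at the reactant end of the path, in electronic energy at ωB97M-V/def2-TZVP//B3LYP-D3(BJ)/def2-SVP in the gas phase.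

Next comes the level of theory. Keeping the structures of the saddle point and of the minima on both sides as B3LYP-D3(BJ)/def2-SVP gave them, the barrier in electronic energy above the reactant at its lowest located minimum in the gas phase is 33.2 kcal/mol at B3LYP-D3(BJ)/def2-SVP, 35.0 kcal/mol at B3LYP-D3(BJ)/def2-TZVP, 36.4 kcal/mol at M06-2X/6-31G(d), 35.6 kcal/mol at ωB97X-D/def2-SVP and 37.7 kcal/mol at ωB97M-V/def2-TZVP. How does each level compare with the one that made the geometries? First, in electronic energy in the gas phase, the change from B3LYP-D3(BJ)/def2-SVP to B3LYP-D3(BJ)/def2-TZVP//B3LYP-D3(BJ)/def2-SVP raises the barrier, counted from the reactant at its lowest located minimum, by 1.8 kcal/mol. Next, in electronic energy in the gas phase, the change from B3LYP-D3(BJ)/def2-SVP to M06-2X/6-31G(d)//B3LYP-D3(BJ)/def2-SVP raises the barrier, counted from the reactant at its lowest located minimum, by 3.2 kcal/mol. Then, in electronic energy in the gas phase, the change from B3LYP-D3(BJ)/def2-SVP to ωB97X-D/def2-SVP//B3LYP-D3(BJ)/def2-SVP raises the barrier, counted from the reactant at its lowest located minimum, by 2.4 kcal/mol.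

What does a surrounding solvent do? At B3LYP-D3(BJ)/def2-SVP, in electronic energy, a conductor-like polarizable continuum model of toluene in place of the gas phase moves the barrier, counted from the reactant at its lowest located minimum, by 0.4 kcal/mol: the two values count as about the same; at B3LYP-D3(BJ)/def2-SVP, in electronic energy, the SMD (solvation model based on density) continuum model of toluene in place of the gas phase moves the barrier, counted from the reactant at its lowest located minimum, by 0.4 kcal/mol: the two values count as about the same. Now the other solvent. At B3LYP-D3(BJ)/def2-SVP, in electronic energy, a conductor-like polarizable continuum model of acetonitrile in place of the gas phase moves the barrier, counted from the reactant at its lowest located minimum, by 0.8 kcal/mol: the two values count as about the same; at B3LYP-D3(BJ)/def2-SVP, in electronic energy, the SMD (solvation model based on density) continuum model of acetonitrile in place of the gas phase moves the barrier, counted from the reactant at its lowest located minimum, by 0.8 kcal/mol: the two values count as about the same.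

Where does the step lead? The step has a reaction energy of -5.2 kcal/mol between the minima at the two ends of the path, in electronic energy at B3LYP-D3(BJ)/def2-SVP in the gas phase. It also has a reaction energy of -3.1 kcal/mol between the minima at the two ends of the path, in electronic energy at ωB97M-V/def2-TZVP//B3LYP-D3(BJ)/def2-SVP in the gas phase. You also find a reaction energy of -2.3 kcal/mol between the reactant and the product, each at its lowest located minimum, in electronic energy at ωB97M-V/def2-TZVP//B3LYP-D3(BJ)/def2-SVP in the gas phase. The blind forecast of -6.0 kcal/mol for the reaction energy in electronic energy between the reactant and the product, each at its lowest located minimum at ωB97M-V/def2-TZVP//B3LYP-D3(BJ)/def2-SVP in the gas phase lies 3.7 kcal/mol under the calculated value.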